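How high is the barrier to this ring closure, and how much does that number depend on the level of theory?

Let us start with what the drawing tells us: `c1coc(-c2ccc[c:9]([N:3]=[N+:5]=[N-:2])[n:4]2)c1>>c1coc(-c2ccc[c:9]3[n:3][n:5][n:2][n:4]23)c1`. On the left is a pyridine ring, and N4 is its ring nitrogen. C9, the carbon next to N4, carries the azide group through N3. N5 is the middle nitrogen of that chain, and N2 is its end. The carbon on the other side of N4 carries a furan ring, drawn the same on both sides of the arrow. On the right, N4-N2 is the new bond. C9, N3, N5, N2 and N4 now make up a five-membered ring, fused to the six-membered ring.

As drawn, from left to right, this step is an azide-tetrazole ring closure.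

That leaves three questions for us. How high is the saddle point on the way to the new ring? Where does the product lie against the reactant? And how large are the differences between one level and the next?

The saddle point and the minima on both sides were optimised at B3LYP-D3(BJ)/def2-SVP. Every other level here is a single point on those same structures.

The level is B3LYP-D3(BJ)/def2-SVP in the gas phase and the energies are given in electronic energy, unless something else is named; a barrier is counted from the reactant at its lowest located minimum.

Let us take the barrier first. The optimisation level itself gives a barrier of 20.1 kcal/mol in electronic energy above the reactant at its lowest located minimum at B3LYP-D3(BJ)/def2-SVP in the gas phase. The first single point gives a barrier of 18.3 kcal/mol in electronic energy above the reactant at its lowest located minimum at B3LYP/6-31G(d)//B3LYP-D3(BJ)/def2-SVP in the gas phase. Beside it stands a barrier of 17.2 kcal/mol in electronic energy above the reactant at its lowest located minimum at B3LYP-D3(BJ)/6-31G(d)//B3LYP-D3(BJ)/def2-SVP in the gas phase. Moving on to another functional name, we find a barrier of 20.4 kcal/mol in electronic energy above the reactant at its lowest located minimum at PBE0-D3(BJ)/def2-SVP//B3LYP-D3(BJ)/def2-SVP in the gas phase. The same name with its second basis set gives a barrier of 19.5 kcal/mol in electronic energy above the reactant at its lowest located minimum at PBE0-D3(BJ)/def2-TZVP//B3LYP-D3(BJ)/def2-SVP in the gas phase. The last single point gives a barrier of 23.3 kcal/mol in electronic energy above the reactant at its lowest located minimum at M06-2X/def2-TZVP//B3LYP-D3(BJ)/def2-SVP in the gas phase.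

Now for the two ends of the step, taken in the same order. The optimisation level gives a reaction energy of 0.9 kcal/mol in electronic energy between the separate, relaxed molecules of the two sides at B3LYP-D3(BJ)/def2-SVP in the gas phase. The first single point comes to a reaction energy of -1.2 kcal/mol in electronic energy between the separate, relaxed molecules of the two sides at B3LYP/6-31G(d)//B3LYP-D3(BJ)/def2-SVP in the gas phase. Its neighbour gives a reaction energy of -2.6 kcal/mol in electronic energy between the separate, relaxed molecules of the two sides at B3LYP-D3(BJ)/6-31G(d)//B3LYP-D3(BJ)/def2-SVP in the gas phase. Next comes a reaction energy of -3.2 kcal/mol in electronic energy between the separate, relaxed molecules of the two sides at PBE0-D3(BJ)/def2-SVP//B3LYP-D3(BJ)/def2-SVP in the gas phase. After that stands a reaction energy of -4.3 kcal/mol in electronic energy between the separate, relaxed molecules of the two sides at PBE0-D3(BJ)/def2-TZVP//B3LYP-D3(BJ)/def2-SVP in the gas phase. The list closes with a reaction energy of -1.7 kcal/mol in electronic energy between the separate, relaxed molecules of the two sides at M06-2X/def2-TZVP//B3LYP-D3(BJ)/def2-SVP in the gas phase.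

That brings us back to your second question, the difference each level makes to the barrier. We go through the levels once more, in the same order.

Set against B3LYP-D3(BJ)/def2-SVP, B3LYP/6-31G(d)//B3LYP-D3(BJ)/def2-SVP lowers the barrier, counted from the reactant at its lowest located minimum, by 1.8 kcal/mol, both in electronic energy in the gas phase.

For the next one, set against B3LYP-D3(BJ)/def2-SVP, B3LYP-D3(BJ)/6-31G(d)//B3LYP-D3(BJ)/def2-SVP lowers the barrier, counted from the reactant at its lowest located minimum, by 2.9 kcal/mol, both in electronic energy in the gas phase.

Turning to the following pair, set against B3LYP-D3(BJ)/def2-SVP, PBE0-D3(BJ)/def2-SVP//B3LYP-D3(BJ)/def2-SVP moves the barrier, counted from the reactant at its lowest located minimum, by 0.4 kcal/mol, which counts as about the same, both in electronic energy in the gas phase.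

Its partner comes next: set against B3LYP-D3(BJ)/def2-SVP, PBE0-D3(BJ)/def2-TZVP//B3LYP-D3(BJ)/def2-SVP moves the barrier, counted from the reactant at its lowest located minimum, by 0.5 kcal/mol, which counts as about the same, both in electronic energy in the gas phase.

For the last level, set against B3LYP-D3(BJ)/def2-SVP, M06-2X/def2-TZVP//B3LYP-D3(BJ)/def2-SVP raises the barrier, counted from the reactant at its lowest located minimum, by 3.2 kcal/mol, both in electronic energy in the gas phase.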